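Could you walk me through this step, `C[SiH:9](C)[C:4](c1cccnc1)=[O:5]>>C[SiH:9](C)[O:5][C:4]c1cccnc1`, and tell me how high its barrier is and what its transition state looks like?

The forecaster pictured a three-membered arrangement at the transition state, with Si9 partly bonded to both C4 and O5. Let us see what that picture rests on by reading the drawing. The step drawn here, read from left to right, is a 1,2-shift of silicon from carbon to oxygen in an acylsilane. On the left, Si9 carries two methyl groups and a hydrogen, and it is bonded to C4. C4 is the carbonyl carbon: it is double-bonded to O5 and carries a six-membered ring with one nitrogen. On the right, Si9 is bonded to O5 and keeps its two methyl groups and its hydrogen. C4 is left with two neighbours, O5 and the ring. So Si9-O5 forms, Si9-C4 breaks, and C4-O5 drops to a single bond. Nothing in the ring changes as drawn.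

With that drawing in hand, the reasoning moves on to energy. The forecaster reasoned that the new silicon-oxygen bond would be much stronger than the silicon-carbon bond it replaces. The forecaster argued that the loss of the carbonyl pi bond and the creation of an electron-deficient carbon would oppose that pull. The forecaster judged the step to be uphill because a closed-shell carbonyl compound would give a divalent carbon. It concluded that the transition state should resemble the product and be late. The forecaster expected Si9-C4 to be considerably stretched at that point, and Si9-O5 should be well on its way to its final length. The forecaster guessed one figure for the barrier and one for each of these two distances.

Now we can open the calculation and go through those items one at a time. Take the bond that breaks. Here the path starts from an Si9-C4 distance of 1.95 Å at the reactant end of the path and arrives at an Si9-C4 distance of 2.05 Å at the transition state. The forecast of 2.25 Å for Si9-C4 was 0.20 Å too long. Turn now to the bond that forms, and read its two values from the product side back. The path ends with an Si9-O5 distance of 1.74 Å at the product end of the path, and the saddle point has an Si9-O5 distance of 1.86 Å at the transition state. The forecast of 1.90 Å for Si9-O5 was 0.04 Å too long, which counts as a hit.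

With the geometry of the saddle point in view, we can ask how high it lies. What follows is electronic energy at ωB97M-V/def2-TZVP on geometries from B3LYP-D3(BJ)/def2-SVP in the gas phase wherever nothing else is named, with each barrier counted from the minimum at the reactant end of the path. Begin with the two ends of the path: the calculation puts the step at a reaction energy of 23.4 kcal/mol in electronic energy between the minima at the two ends of the path at ωB97M-V/def2-TZVP//B3LYP-D3(BJ)/def2-SVP in the gas phase. The climb to the saddle point is what you asked about, so let us go through the methods one by one. On the geometries optimised at B3LYP-D3(BJ)/def2-SVP, the saddle point's and those of the minima on both sides, the barrier in electronic energy above the minimum at the reactant end of the path in the gas phase comes to 36.3 kcal/mol at B3LYP-D3(BJ)/def2-SVP, 31.7 kcal/mol at M06-2X/6-31G(d), 35.9 kcal/mol at ωB97X-D/6-311+G(d,p), 32.2 kcal/mol at ωB97X-D/def2-TZVP and 29.2 kcal/mol at ωB97M-V/def2-TZVP. The blind forecast of 31.0 kcal/mol for the barrier in electronic energy above the minimum at the reactant end of the path at ωB97M-V/def2-TZVP//B3LYP-D3(BJ)/def2-SVP in the gas phase was 1.8 kcal/mol too high, which counts as a hit.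

That leaves your last question, the look of the transition state. By bond order is meant the Wiberg bond order in the IAO basis, by charge the IAO charge, at B3LYP-D3(BJ)/def2-SVP. The path runs in one stage. Let us start with the three atoms at the centre of the change, each taken from the start of the path to the saddle point. The silicon begins as Si9 with a charge of 0.88 e at the reactant end of the path and goes on to Si9 with a charge of 1.10 e at the transition state. The carbon shows C4 with a charge of 0.12 e at the reactant end of the path and then C4 with a charge of 0.02 e at the transition state. The oxygen shows O5 with a charge of -0.40 e at the reactant end of the path and then O5 with a charge of -0.47 e at the transition state.

Now the bonds themselves, all three read at the saddle point. The optimised structure has an Si9-O5 bond order of 0.42, an Si9-C4 bond order of 0.49 and a C4-O5 bond order of 1.55. To see how far the two bonds that form and break have come, each is compared with its own two ends. Si9-O5 has made 59% of its change in bond order, and Si9-C4 has made 44% of its change in bond order. On average the two forming and breaking bonds stand at 52% of their change in bond order, with a synchronicity of 0.86 at the transition state. The blind forecast that the transition state would be late does not hold: the saddle point is central.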